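`O=[C:7]1[CH2:2]/[C:1](=C\Cc2ccccc2)[O:5]1>>O=[C:7]=[O:5].C(Cc1ccccc1)=[C:1]=[CH2:2]`

`O=[C:7]1[CH2:2]/[C:1](=C\c2ncco2)[O:5]1>>O=[C:7]=[O:5].C(c1ncco1)=[C:1]=[CH2:2]`

One class holds both reactions shown: taken from left to right as drawn, either one is a loss of carbon dioxide from a 4-alkylidene beta-lactone to an allene.

The four-membered ring of C1, C2, C7 and O5 is common to the benzyl member and the oxazol-2-yl member, with a carbonyl oxygen on C7, a methylene carbon at C2 and an exocyclic carbon-carbon double bond from C1 to an unlabelled alkene carbon. This one molecule stands alone on the left-hand side of each reaction. Two molecules stand on each right-hand side: carbon dioxide, built from C7, O5 and the carbonyl oxygen, and an allene, whose central atom is C1 and whose terminal methylene carbon is C2. Two ring bonds, C2-C7 and O5-C1, are gone on the right-hand side of both reactions. C2-C1 rises to a double bond, and C7-O5 rises to a double bond. The one changed group stands on the unlabelled alkene carbon: a benzyl group, joined through its methylene carbon, in the benzyl member, and an oxazol-2-yl group, joined through the ring carbon between nitrogen and oxygen, in the oxazol-2-yl member. On the left-hand side this group stands one carbon away from C1. On the right-hand side it stands on the other terminal carbon of the allene, again one carbon away from C1.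

Both reaction energies are defined alike: the difference between the separate, relaxed molecules of the two sides, with the left-hand side subtracted; the reaction energies compared come from the single level B3LYP-D3(BJ)/def2-SVP, for the gas phase; neither kind of energy has structures of its own: structures and harmonic frequencies are those of B3LYP-D3(BJ)/def2-SVP; lower means more negative or less positive, and a lower member is named only where the two differ by more than 1.0 kcal/mol; in the free energies the temperature is 298.15 K and each molecule is an ideal gas at 1 atm; one molecule ends as two in both reactions: translation and rotation are gained at the cost of vibration, a gain of entropy that the free energy counts and the electronic energy does not. In electronic energy the benzyl member shows a reaction energy of 0.9 kcal/mol, the oxazol-2-yl member one of 3.4 kcal/mol, so that the benzyl member lies 2.5 kcal/mol lower. The reaction energies in free energy are -13.1 kcal/mol (the benzyl member) and -10.6 kcal/mol (the oxazol-2-yl member): a difference of 2.5 kcal/mol, and the benzyl member lies lower. The oxazol-2-yl member's reaction energy less the benzyl member's equals the energy of an exchange on paper, in which the oxazol-2-yl member's reaction runs forwards and the benzyl member's backwards. Between electronic energy and free energy the shifts in reaction energy are -14.0 kcal/mol for the benzyl member, -14.0 kcal/mol for the oxazol-2-yl member: the difference stays at +2.5 kcal/mol, the same to the tenth. From 42 reactions of this class 40 pairs were formed and counted: a reaction energy shifts by 14.2 kcal/mol in the median, a difference by 0.3 kcal/mol (sizes only); eight in ten differences change by 0.6 kcal/mol at most; for the 20 pairs that can be ranked in electronic energy, the ranking in free energy is the same in 20, reversed in none and too close to call in none; this pair was itself counted. On a further pair from this class, carry the difference in electronic energy over unchanged; eight times out of ten the difference in free energy lies within 0.6 kcal/mol of that; the lower member stays the lower in 20 of 20 pairs that can be ranked; one reaction energy alone shifts by 14.2 kcal/mol in the median, at least double the 0.3 kcal/mol of a difference; agreement between the two settings is counted; the accuracy of the harmonic treatment is a separate matter. In this pair the difference is the same to the tenth at both settings, within the rule's 0.6 kcal/mol; in electronic energy as in free energy, the lower reaction energy belongs to the benzyl member.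

How often such an estimate holds was counted on some computed cases of the class; for further cases it may hold less often.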